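What can be read off the drawing before any energy is named? In `CC(C)[C:7]#[N+:1][O-:2].FC(F)(F)[C:3]#[CH:9]>>CC(C)[c:7]1[n:1][o:2][cH:9][c:3]1C(F)(F)F` the isopropyl group sits on C7 of the nitrile oxide, while the alkyne carries a trifluoromethyl group on C3 and a hydrogen on C9. The other member is the same reaction with `[CH:9]#[C:3]C1CC1` as the alkyne, a cyclopropyl group now standing on C3. Two bonds form, C7-C3 and O2-C9, and a ring of five atoms closes. The one change sits directly on C3, an atom that gains a new bond. A drawing gives no barrier, though; it only gives a place to look.

What, then, could the group on C3 be expected to do? The forecaster reasoned that the trifluoromethyl group would draw electrons strongly through its bonds and lower the empty orbital of the alkyne. It reasoned that this should also make the triple bond easier to distort. The forecaster argued that the filled orbital of the nitrile oxide should exploit such an alkyne well. The cyclopropyl group was thought to be a mild donor that would leave the triple bond unactivated. The forecaster judged that the two groups should take up similar room beside the isopropyl group. The forecaster expected the trifluoromethyl member to have the lower barrier and guessed a definite gap between the two.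

Unless something else is named, barriers are counted from the separated molecules and given in electronic energy, in the gas phase, at ωB97M-V/def2-TZVP//B3LYP-D3(BJ)/def2-SVP. On the ordering of the two members, the blind forecast that the trifluoromethyl member would have the lower barrier holds: the barrier in electronic energy above the separated molecules at ωB97M-V/def2-TZVP//B3LYP-D3(BJ)/def2-SVP in the gas phase for the trifluoromethyl member, 9.5 kcal/mol, is lower than that for the cyclopropyl member, 16.0 kcal/mol. The blind forecast of 3.0 kcal/mol for the gap by which the trifluoromethyl member would lie below the other, both barriers taken in electronic energy above the separated molecules at ωB97M-V/def2-TZVP//B3LYP-D3(BJ)/def2-SVP in the gas phase, came out 3.5 kcal/mol too small. In the calculation, the barrier in electronic energy above the separated molecules at ωB97M-V/def2-TZVP//B3LYP-D3(BJ)/def2-SVP in the gas phase of the cyclopropyl member lies 6.5 kcal/mol above that of the trifluoromethyl member.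

What do the two transition states look like? For reading them, the bond orders are of Wiberg's kind, in the IAO basis and the charges are IAO charges, at B3LYP-D3(BJ)/def2-SVP. The group stands on C3. The bond to ask about is C7-C3, with O2-C9 as its counterpart. How do these two compare within each member? Here C7-C3 and O2-C9 are about equally far along at the transition state of the trifluoromethyl member, and C7-C3 and O2-C9 are about equally far along at the transition state of the cyclopropyl member. How evenly do they change? The synchronicity at the transition state of the trifluoromethyl member, 0.98, is larger than that at the transition state of the cyclopropyl member, 0.91. And what of the nitrile oxide ends, C7 and O2? The two members are about the same in the mean share of their change in bond order that the two forming bonds have made, the charge on C7 and the charge on O2, all at the transition state. Where on the path do the two saddle points stand? The transition state is early in both members.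

Where does each step end? The two products differ in the group on C3 alone. The reaction energy in electronic energy between the separate, relaxed molecules of the two sides at ωB97M-V/def2-TZVP//B3LYP-D3(BJ)/def2-SVP in the gas phase for the cyclopropyl member, -82.0 kcal/mol, is higher than that for the trifluoromethyl member, -89.6 kcal/mol. And at the level of the geometries? The barrier in electronic energy above the separated molecules at B3LYP-D3(BJ)/def2-SVP in the gas phase for the cyclopropyl member, 11.8 kcal/mol, is higher than that for the trifluoromethyl member, 4.7 kcal/mol.

That leaves the alkyne carbons, the atoms where the two members might still part. The charge on C3 at the transition state of the cyclopropyl member, -0.07 e, is more positive than that at the transition state of the trifluoromethyl member, -0.15 e. At the terminal carbon, the charge on C9 at the transition state of the trifluoromethyl member, -0.11 e, is more positive than that at the transition state of the cyclopropyl member, -0.19 e. Does the charge on C9 at the transition state go along with the barrier here? In this pair the lower barrier in electronic energy above the separated molecules at ωB97M-V/def2-TZVP//B3LYP-D3(BJ)/def2-SVP in the gas phase goes with the less negative charge on C9 at the transition state.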